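Question: in the step `C=[C:7](C)[N:5](OC)[CH2:2][NH2:3]>>C=[C:7](C)[NH2:3].CO[N:5]=[CH2:2]`, which bonds change, how far and which way is the barrier corrected between its two kinds of energy, and what margin belongs on a further step of this class?

The ring of atoms in which the bonds change holds four atoms at the saddle point: C7, N5, C2 and N3. The bonds that change in this step: a carbon-nitrogen bond forms, two carbon-nitrogen bonds break and a carbon-nitrogen single bond becomes a double bond; the members of its class, steps that start from one molecule, drawn from a public data set and recomputed here, share this pattern. The class takes in which changing bonds share an atom and leaves out all else in a structure; in size the members go up to 10 non-hydrogen atoms.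

The reactant is a single open-chain molecule with no formal charge on any atom. Its centre is N5, which bears three groups: a methoxy group, the alkenyl carbon C7 and the methylene carbon C2. C7 carries a methyl group and a double bond to a methylene end. C2 carries two hydrogens and the amino nitrogen N3, which itself has two hydrogens. The bond C7-N3 forms, and the bonds N5-C7 and C2-N3 break. C2-N5 rises to a double bond. The one molecule becomes two. One product is the enamine `C=[C:7](C)[NH2:3]`, in which C7 now bears the amino group in place of N5. The other is the oxime ether `[CH2:2]=[N:5]OC`, whose new double bond leaves C2 with its two hydrogens and N5 with its methoxy group as the only other partner.

B3LYP-D3(BJ)/def2-SVP for energies, geometries and harmonic frequencies alike, an ideal gas at 298.15 K and 1 atm; in this class one molecule passes through the saddle point, and barriers count from the minimum at the reactant end of the path. A Gibbs free energy of activation adds to the electronic barrier the changes in zero-point energy, thermal enthalpy and, times minus the temperature, entropy. In free energy the barrier of this step reads 65.6 kcal/mol, in electronic energy 68.0 kcal/mol: they differ by the correction, -2.4 kcal/mol. 156 steps of the class are counted: their median correction is -1.9 kcal/mol, and four of five run from -3.6 kcal/mol to -0.6 kcal/mol; this step's correction lies inside that range. A margin of 1.7 kcal/mol around the electronic barrier less 1.9 kcal/mol took in at least four in five of these steps: keep it for a further step. The rule's answer for this step is 66.1 kcal/mol, the calculated barrier 65.6 kcal/mol; they part by 0.5 kcal/mol: inside the margin.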